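How do I read this ring closure from its structures, and what do I take for its barrier?

Start with the groups on and next to the reacting atoms in this drawing: `C[C:1](/[CH:9]=[C:6](/c1ccccc1)[CH:5]=[CH2:3])=[C:4]=O>>C[C:1]1=[CH:9][C:6](c2ccccc2)=[CH:5][CH2:3][C:4]1=O`. The step drawn here, read from left to right, is a six-electron ring closure of a dienylketene to a cyclohexa-2,4-dienone.

In the reactant, C4 is the central carbon of the ketene, double-bonded to oxygen and double-bonded to C1. C1 carries a methyl group and is joined by a single bond to C9, a carbon with one hydrogen. C9 is double-bonded to C6, which bears the phenyl group and is joined by a single bond to C5. C5 has one hydrogen and is double-bonded to C3, the methylene end of the chain. The new bond C4-C3 closes a six-membered ring in the product. C4-C1 drops to a single bond, C9-C6 drops to a single bond, and C5-C3 drops to a single bond. C1-C9 rises to a double bond, and C6-C5 rises to a double bond. In the product, C4 is a ring ketone carbon flanked by C3 and C1.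

Every barrier here is an electronic energy at B3LYP-D3(BJ)/def2-SVP; every barrier is taken from the minimum at the reactant end of the path; the geometries are those optimised in the gas phase, and a solvent model enters by single-point energies on them. The barrier of this step is 6.2 kcal/mol in the gas phase, 5.8 kcal/mol in a conductor-like polarizable continuum model of acetonitrile: the change of medium shifts the barrier by -0.4 kcal/mol. Among the steps counted for the class, 67 in all, the same change of medium shifts the barrier by -0.4 kcal/mol in the median, and by -0.5 kcal/mol to -0.1 kcal/mol in eight of ten; this step, itself counted, lies within that span. If a further step of this class is in question, take 0.4 kcal/mol off the value in the gas phase, and the result estimates that step's barrier in the conductor-like model of acetonitrile; the margin that goes with the estimate is 0.3 kcal/mol (so far does the span reach from its median); that margin is on the change of medium alone; with 0.3 kcal/mol of margin on 0.4 kcal/mol, eight cases of ten share the sign of the shift, while its size runs from -0.5 kcal/mol to -0.1 kcal/mol. Put to this step, the rule gives 6.2 kcal/mol less 0.4 kcal/mol, or 5.8 kcal/mol: to the tenth the barrier computed in the conductor-like model of acetonitrile; the barrier in the gas phase, left as it is, lies 0.4 kcal/mol from the value computed in the conductor-like model of acetonitrile.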